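One partner, `C=C/[CH:2]=[N+:6](/C)[CH2-:4]`, has a vinyl group on C2, a methyl group on N6 and two hydrogens on C4; the other, the alkene `C[Se][CH:7]=[CH2:9]`, has a methylseleno group on C7 and two hydrogens on C9. They are drawn as giving the single product `C=C[C@H:2]1[N:6](C)[CH2:4][C@@H:7]([Se]C)[CH2:9]1`.

The step drawn here, read from left to right, is a 1,3-dipolar cycloaddition of an azomethine ylide to an alkene.

On the left stand two separate molecules. In the ylide, three atoms in a row take part: N6 carries the formal positive charge and is double-bonded to C2, while the methylene end C4 carries the formal negative charge. In the alkene, the reacting bond is the double bond C9-C7.

On the right stands one molecule, built on a five-membered ring that contains one nitrogen and four carbons. Two bonds form. C2-C9 joins the vinyl-bearing carbon of the ylide to the methylene end of the alkene, and C4-C7 joins the methylene end of the ylide to the selenium-bearing carbon of the alkene. No bond between the labelled atoms is lost outright in the drawing. C2-N6 drops to a single bond, and C9-C7 drops to a single bond. The product carries no formal charge on N6 or C4. C2 and C7 are stereocentres in the product, each drawn with a defined configuration.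

Throughout this class two molecules become one; the level is B3LYP-D3(BJ)/def2-SVP in the gas phase, for geometries and harmonic frequencies too; both reaction energies are taken between the separate, relaxed molecules of the two sides, the reactant side's energy being taken off the product side's.

This step's reaction energy is -60.7 kcal/mol in electronic energy and -55.3 kcal/mol with zero-point energy: a correction of +5.4 kcal/mol.

Zero-point energy is what vibrations hold even at absolute zero; two molecules end as one, so free motion has turned into further vibrations, and the product side holds more zero-point energy.

Whatever the class, over 22,029 computed steps in which two molecules become one, the largest with 28 non-hydrogen atoms, the median correction is +4.5 kcal/mol, four in five from +3.4 kcal/mol to +5.6 kcal/mol; without a class to go by, the estimate is the electronic reaction energy plus 4.5 kcal/mol, give or take 1.1 kcal/mol. That count is mostly of cycloadditions, though, and a whole class of any kind can lie outside its margin.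

Among 449 counted steps of this class the median correction is +5.2 kcal/mol; +4.6 kcal/mol to +6.3 kcal/mol holds four in five; this step lies inside that range.

The class's rule gives a further step's reaction energy with zero-point energy as its electronic reaction energy plus 5.2 kcal/mol, give or take 1.1 kcal/mol, that range's farthest reach from its median; neither margin says how accurate a reaction energy is at this level: each measures the spread of the correction.

Worked on this step, the rule by the count of molecules gives -56.2 kcal/mol; computed: -55.3 kcal/mol; 0.9 kcal/mol apart, inside the count's margin of 1.1 kcal/mol.

By the class's rule the estimate is -60.7 kcal/mol plus 5.2 kcal/mol, or -55.5 kcal/mol: a gap of 0.2 kcal/mol to the computed -55.3 kcal/mol, inside that rule's margin of 1.1 kcal/mol; here the class's rule comes nearer.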